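`CO[CH:6]=[CH2:1].O=[N+]([O-])c1ccc([C:5](=[O:10])[O:7][OH:4])cc1`

I start from the drawing. A methoxy group sits on C6 of the double bond, while C1 is a bare methylene end. In the other partner, O4 carries H4 and is joined to O7. O7 sits on C5, which also holds the carbonyl oxygen O10, and a nitro group stands para on the ring. The whole step reads `CO[CH:6]=[CH2:1].O=[N+]([O-])c1ccc([C:5](=[O:10])[O:7][OH:4])cc1>>CO[C@H:6]1[CH2:1][O:4]1.O=[N+]([O-])c1ccc([C:5]([OH:10])=[O:7])cc1`.

The step drawn here, read from left to right, is an epoxidation of an alkene by a peracid (the Prilezhaev reaction).

I do the bookkeeping now. C1-O4, C6-O4 and H4-O10 form; O4-H4 and O4-O7 break. C1-C6 drops to a single bond. O7-C5 rises to a double bond, and C5-O10 drops to a single bond.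

How high should the climb be? The forecaster reasoned that the methoxy group would make the alkene a better nucleophile. The forecaster reasoned that the nitro group would make the peroxy oxygen more electrophilic. The forecaster concluded that both effects would lower the barrier. It expected a fast step. The forecaster also reasoned that trading a weak oxygen-oxygen bond and a carbon-carbon pi bond for two strong carbon-oxygen bonds would be strongly exothermic.

I fix the convention now: unless something else is named, barriers are counted from the separated molecules and given in electronic energy, in the gas phase, at ωB97M-V/def2-TZVP//B3LYP-D3(BJ)/def2-SVP. The calculation places the saddle point at an 18.4 kcal/mol barrier in electronic energy above the separated molecules at ωB97M-V/def2-TZVP//B3LYP-D3(BJ)/def2-SVP in the gas phase. As for the climb, the blind forecast of 11.0 kcal/mol for the barrier in electronic energy above the separated molecules at ωB97M-V/def2-TZVP//B3LYP-D3(BJ)/def2-SVP in the gas phase was 7.4 kcal/mol too low.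

I take the kinds of energy in turn. Zero-point energy is the vibrational energy that a molecule keeps even in its lowest vibrational state. Adding it, I get an 18.5 kcal/mol barrier in electronic energy with zero-point energy above the separated molecules at ωB97M-V/def2-TZVP//B3LYP-D3(BJ)/def2-SVP in the gas phase. Enthalpy comes next, with an 18.5 kcal/mol barrier in enthalpy above the separated molecules at ωB97M-V/def2-TZVP//B3LYP-D3(BJ)/def2-SVP in the gas phase. Then I reach free energy and write down a 29.5 kcal/mol barrier in free energy (harmonic, 1 atm) above the separated molecules at ωB97M-V/def2-TZVP//B3LYP-D3(BJ)/def2-SVP in the gas phase. Treating the low modes separately gives a 31.0 kcal/mol barrier in free energy (low modes after Grimme, 1 atm) above the separated molecules at ωB97M-V/def2-TZVP//B3LYP-D3(BJ)/def2-SVP in the gas phase. The other standard state gives a 27.6 kcal/mol barrier in free energy (harmonic, 1 M) above the separated molecules at ωB97M-V/def2-TZVP//B3LYP-D3(BJ)/def2-SVP in the gas phase. With both treatments I note a 29.1 kcal/mol barrier in free energy (low modes after Grimme, 1 M) above the separated molecules at ωB97M-V/def2-TZVP//B3LYP-D3(BJ)/def2-SVP in the gas phase.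

Now the starting point. The two partners also form a complex, and I can count from there. That gives a 23.2 kcal/mol barrier in electronic energy above the complex of the two partners at ωB97M-V/def2-TZVP//B3LYP-D3(BJ)/def2-SVP in the gas phase. Counted from the complex of the two partners the barrier in electronic energy at B3LYP-D3(BJ)/def2-SVP in the gas phase is 6.9 kcal/mol higher than counted from the separated molecules. One caution: in a basis of this size each partner borrows the other's basis functions once the two are close, which lowers the complex and the transition state by a few kcal/mol against the separated molecules (basis-set superposition). The same complex serves as the zero for a 22.2 kcal/mol barrier in enthalpy above the complex of the two partners at ωB97M-V/def2-TZVP//B3LYP-D3(BJ)/def2-SVP in the gas phase. It also serves for a 25.2 kcal/mol barrier in free energy (harmonic, 1 M) above the complex of the two partners at ωB97M-V/def2-TZVP//B3LYP-D3(BJ)/def2-SVP in the gas phase.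

Where does the step lead? The path ends with a -53.0 kcal/mol reaction energy in electronic energy between the minima at the two ends of the path at ωB97M-V/def2-TZVP//B3LYP-D3(BJ)/def2-SVP in the gas phase. The same two minima show a -53.0 kcal/mol reaction energy in electronic energy between the minima at the two ends of the path at B3LYP-D3(BJ)/def2-SVP in the gas phase. The separate molecules show a -50.6 kcal/mol reaction energy in electronic energy between the separate, relaxed molecules of the two sides at ωB97M-V/def2-TZVP//B3LYP-D3(BJ)/def2-SVP in the gas phase. The blind forecast of -52.0 kcal/mol for the reaction energy in electronic energy between the separate, relaxed molecules of the two sides at ωB97M-V/def2-TZVP//B3LYP-D3(BJ)/def2-SVP in the gas phase was 1.4 kcal/mol too low, which counts as a hit.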